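At the reactant end of the path, before any bond has started to change, two separate molecules stand as drawn on the left of the reaction: `C[C:1](=[O:8])[C:5](c1ccco1)=[C:4]=[O:9].C[CH:7]=[O:10]>>C[C:1]1=[C:5](c2ccco2)[C:4](=[O:9])[O:10][C@H:7](C)[O:8]1`. The step drawn here, read from left to right, is a [4+2] cycloaddition of an alpha-oxoketene with a carbonyl compound to a 1,3-dioxin-4-one.

One molecule, `C[C:1](=[O:8])[C:5](c1ccco1)=[C:4]=[O:9]`, holds a chain of the atoms O8, C1, C5 and C4. O8 is doubly bonded to C1, C1 is singly bonded to C5, and C5 is doubly bonded to C4. C4 also carries O9 through a double bond, which makes C4 the ketene carbon and C1 the ketone carbon of this molecule. The other molecule, `C[CH:7]=[O:10]`, is acetaldehyde, with its carbonyl group made up of C7 and O10.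

The reacting atoms carry the following groups. C1 bears a methyl group. C5 bears a furan ring, attached through the ring carbon next to the furan oxygen. C4 bears no group beyond O9 and its link to C5. C7 bears a methyl group and one hydrogen. O8 and O10 are terminal oxygens, and neither species carries a formal charge.

Two bonds form between the molecules, and each joins an oxygen of one molecule to a carbon of the other. O8-C7 links the ketone oxygen to the aldehyde carbon. C4-O10 links the aldehyde oxygen to the ketene carbon. No bond breaks in the drawn structures; the other drawn changes are changes of order. O8-C1 drops to a single bond, C5-C4 drops to a single bond, and C7-O10 drops to a single bond. C1-C5 rises to a double bond. O9 stands as a carbonyl oxygen on C4 at both ends of the reaction as drawn.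

The product is `C[C:1]1=[C:5](c2ccco2)[C:4](=[O:9])[O:10][C@H:7](C)[O:8]1`. Its new ring has six atoms, in the sequence O8, C1, C5, C4, O10, C7. In this ring C1 still bears the methyl group and C5 still bears the furan ring, now on the two carbons of the ring's double bond. C4 carries O9 and the ring oxygen O10, and C7 stands between the ring oxygens O8 and O10 with its hydrogen and methyl group, as a stereocentre drawn in one configuration.

At B3LYP-D3(BJ)/def2-SVP in the gas phase: electronic energies, counted from the complex of the two partners; a bond's progress is the share made of its change in Wiberg bond order between the path's two ends. 8.2 kcal/mol is the barrier, -27.1 kcal/mol the reaction energy. At the saddle point O8-C7 measures 2.23 Å (bond order 0.14) and C4-O10 measures 2.07 Å (bond order 0.22). At the saddle point the two forming bonds have come 18% of their way on the mean; its class, 136 steps computed alike, has a median of 24%, with eight of ten from 19% to 32%: this step lies at the lower edge of that span, within a point of its end. Of these steps the half with a reaction energy of -22.6 kcal/mol or under has its saddle points at a median of 22%, the other half at 27%: in this class the bonds have come less far at the saddle points of the more downhill steps; this step is of the more downhill half. Three classes, computed alike and ordered by their median reaction energies, each with that median and, behind it, the median of how far the bonds have come at its saddle points: a Curtius rearrangement, 222 steps: -47.6 kcal/mol, 34%; this step's class, 136 steps: -22.6 kcal/mol, 24%; a 1,3-silyl shift of an allylsilane, 146 steps: +4.1 kcal/mol, 51%. In this step's class the bonds have come within 8 points of the class's median in eight of ten or more of the steps: so much to allow for on a next step of the class; less far the more downhill that next step is. At the more reliable ωB97M-V/def2-TZVP the median reaction energy for the Curtius rearrangement would be about -56 kcal/mol in place of -47.6 kcal/mol.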